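In `C[C:2]#[N+:5][N-:3]c1ccc(F)cc1` a methyl group sits on C2, and a phenyl ring with fluorine para to the point of attachment sits on N3. N5 stands between these two atoms, with a positive formal charge on N5 and a negative one on N3. In `C/[CH:8]=[N:9]/C` C8 carries a methyl group and a hydrogen, and N9 carries a methyl group.

What do these two molecules make as drawn? The step is `C[C:2]#[N+:5][N-:3]c1ccc(F)cc1.C/[CH:8]=[N:9]/C>>C[C:2]1=[N:5][N:3](c2ccc(F)cc2)[C@@H:8](C)[N:9]1C`. As drawn, from left to right, this step is a 1,3-dipolar cycloaddition of a nitrile imine to an imine. Two bonds form, C2-N9 and N3-C8, while C2-N5 drops from a triple to a double bond and N9-C8 drops to a single bond. The product holds a ring of five atoms.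

How high is the barrier of this step, and which number does the word barrier stand for? How far does that number move from one kind of energy to the next?

The bare electronic energy is the place to begin. Unless something else is named, an energy here is an electronic energy at ωB97M-V/def2-TZVP on geometries from B3LYP-D3(BJ)/def2-SVP in the gas phase and a barrier is counted from the separated molecules. For this saddle point the calculation gives a barrier of 2.0 kcal/mol in electronic energy above the separated molecules at ωB97M-V/def2-TZVP//B3LYP-D3(BJ)/def2-SVP in the gas phase.

What does the zero-point term do to that value? With this term included, the step has a barrier of 2.7 kcal/mol in electronic energy with zero-point energy above the separated molecules at ωB97M-V/def2-TZVP//B3LYP-D3(BJ)/def2-SVP in the gas phase. Going from electronic energy to electronic energy with zero-point energy at B3LYP-D3(BJ)/def2-SVP in the gas phase moves the barrier, counted from the separated molecules, by 0.7 kcal/mol: the two values count as about the same.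

And enthalpy, the next kind along? Here the computed step has a barrier of 2.5 kcal/mol in enthalpy above the separated molecules at ωB97M-V/def2-TZVP//B3LYP-D3(BJ)/def2-SVP in the gas phase. Going from electronic energy to enthalpy at B3LYP-D3(BJ)/def2-SVP in the gas phase moves the barrier, counted from the separated molecules, by 0.5 kcal/mol: the two values count as about the same.

What happens on the move to free energy? The same saddle point now comes with a barrier of 14.5 kcal/mol in free energy (harmonic, 1 atm) above the separated molecules at ωB97M-V/def2-TZVP//B3LYP-D3(BJ)/def2-SVP in the gas phase. Going from electronic energy to free energy (harmonic, 1 atm) at B3LYP-D3(BJ)/def2-SVP in the gas phase raises the barrier, counted from the separated molecules, by 12.5 kcal/mol.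

Does the treatment of the low modes change this value? With those modes handled after Grimme, the calculation arrives at a barrier of 15.5 kcal/mol in free energy (low modes after Grimme, 1 atm) above the separated molecules at ωB97M-V/def2-TZVP//B3LYP-D3(BJ)/def2-SVP in the gas phase. Going from electronic energy to free energy (low modes after Grimme, 1 atm) at B3LYP-D3(BJ)/def2-SVP in the gas phase raises the barrier, counted from the separated molecules, by 13.5 kcal/mol.

One choice remains, the standard state. The standard state of a free energy for dissolved molecules is a fixed concentration of each species, taken as the reference point of that free energy. On this reference the step has a barrier of 12.6 kcal/mol in free energy (harmonic, 1 M) above the separated molecules at ωB97M-V/def2-TZVP//B3LYP-D3(BJ)/def2-SVP in the gas phase. With the low modes handled after Grimme, the computed step has a barrier of 13.7 kcal/mol in free energy (low modes after Grimme, 1 M) above the separated molecules at ωB97M-V/def2-TZVP//B3LYP-D3(BJ)/def2-SVP in the gas phase.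

Where does the step lead?

The step has a -55.5 kcal/mol reaction energy in electronic energy between the minima at the two ends of the path at ωB97M-V/def2-TZVP//B3LYP-D3(BJ)/def2-SVP in the gas phase.

The path has a -49.4 kcal/mol reaction energy in electronic energy between the minima at the two ends of the path at B3LYP-D3(BJ)/def2-SVP in the gas phase.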